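`FC(F)(F)[C:9]#[N+:8][S-:3].C1C[C:6](=[O:7])CCO1`

Two new bonds have to be made, C9-C6 and S3-O7, and the scheme `FC(F)(F)[C:9]#[N+:8][S-:3].C1C[C:6](=[O:7])CCO1>>FC(F)(F)[C:9]1=[N:8][S:3][O:7][C:6]12CCOCC2` shows both of them absent on the left and present on the right. Neither partner loses an atom. C6-O7 drops to a single bond, and C9-N8, drawn triple on the left, is drawn double on the right. In the product, S3 is bonded to N8 and O7, while C6 is bonded to C9, O7 and two ring carbons. The trifluoromethyl group stays on C9. The drawn product has a five-membered ring and a six-membered ring that share one spiro carbon.

The step drawn here, read from left to right, is a 1,3-dipolar cycloaddition of a nitrile sulfide to a carbonyl group. This way round is computed here as a rival to the other one; whether partners of these two kinds take it in an experiment is not said here.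

How high is the barrier of this saddle point? What becomes of that figure when the kind of energy changes, when other levels are applied to the same geometries, and when a solvent continuum enters?

Unless something else is named, an energy here is an electronic energy at ωB97M-V/def2-TZVP on geometries from B3LYP-D3(BJ)/def2-SVP in the gas phase, and a barrier is counted from the separated molecules. On this footing the calculation arrives at a 16.1 kcal/mol barrier in electronic energy above the separated molecules at ωB97M-V/def2-TZVP//B3LYP-D3(BJ)/def2-SVP in the gas phase.

The first change of kind brings in zero-point energy, and the same saddle point then stands at a 17.1 kcal/mol barrier in electronic energy with zero-point energy above the separated molecules at ωB97M-V/def2-TZVP//B3LYP-D3(BJ)/def2-SVP in the gas phase. The enthalpy of activation is the enthalpy of the saddle point minus that of the separated molecules, with zero-point and thermal terms included in each. For this step the computed value is a 16.4 kcal/mol barrier in enthalpy above the separated molecules at ωB97M-V/def2-TZVP//B3LYP-D3(BJ)/def2-SVP in the gas phase. Going from electronic energy to enthalpy at B3LYP-D3(BJ)/def2-SVP in the gas phase moves the barrier, counted from the separated molecules, by 0.3 kcal/mol, which counts as about the same.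

Free energy is the next kind, and here the saddle point has a 30.9 kcal/mol barrier in free energy (harmonic, 1 atm) above the separated molecules at ωB97M-V/def2-TZVP//B3LYP-D3(BJ)/def2-SVP in the gas phase. Going from electronic energy to free energy (harmonic, 1 atm) at B3LYP-D3(BJ)/def2-SVP in the gas phase raises the barrier, counted from the separated molecules, by 14.8 kcal/mol. Once the low modes receive their separate treatment, the figure is a 30.9 kcal/mol barrier in free energy (low modes after Grimme, 1 atm) above the separated molecules at ωB97M-V/def2-TZVP//B3LYP-D3(BJ)/def2-SVP in the gas phase. The standard state is the remaining choice within this kind of energy. With that choice changed, the calculation has a 29.0 kcal/mol barrier in free energy (harmonic, 1 M) above the separated molecules at ωB97M-V/def2-TZVP//B3LYP-D3(BJ)/def2-SVP in the gas phase, and alongside it a 29.0 kcal/mol barrier in free energy (low modes after Grimme, 1 M) above the separated molecules at ωB97M-V/def2-TZVP//B3LYP-D3(BJ)/def2-SVP in the gas phase. Going from electronic energy to free energy (harmonic, 1 M) at B3LYP-D3(BJ)/def2-SVP in the gas phase raises the barrier, counted from the separated molecules, by 12.9 kcal/mol.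

Now the geometries stay fixed and the level changes. On the geometries optimised at B3LYP-D3(BJ)/def2-SVP, the saddle point's and those of the minima on both sides, the barrier in electronic energy above the separated molecules in the gas phase comes to 12.2 kcal/mol at B3LYP-D3(BJ)/def2-SVP, 15.7 kcal/mol at B3LYP-D3(BJ)/def2-TZVP, 18.2 kcal/mol at M06-2X/def2-TZVP, 15.8 kcal/mol at ωB97X-D/def2-SVP and 16.1 kcal/mol at ωB97M-V/def2-TZVP. Each can be set against the level of the geometries. For the larger basis on the same functional, in electronic energy in the gas phase, the change from B3LYP-D3(BJ)/def2-SVP to B3LYP-D3(BJ)/def2-TZVP//B3LYP-D3(BJ)/def2-SVP raises the barrier, counted from the separated molecules, by 3.5 kcal/mol. For the other two functionals, in electronic energy in the gas phase, the change from B3LYP-D3(BJ)/def2-SVP to M06-2X/def2-TZVP//B3LYP-D3(BJ)/def2-SVP raises the barrier, counted from the separated molecules, by 6.0 kcal/mol, and in electronic energy in the gas phase, the change from B3LYP-D3(BJ)/def2-SVP to ωB97X-D/def2-SVP//B3LYP-D3(BJ)/def2-SVP raises the barrier, counted from the separated molecules, by 3.6 kcal/mol.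

The medium is the remaining setting, with two continuum models for each of two solvents. For the first solvent, going from the gas phase to a conductor-like polarizable continuum model of toluene at B3LYP-D3(BJ)/def2-SVP, in electronic energy, raises the barrier, counted from the separated molecules, by 1.6 kcal/mol, and going from the gas phase to the SMD (solvation model based on density) continuum model of toluene at B3LYP-D3(BJ)/def2-SVP, in electronic energy, raises the barrier, counted from the separated molecules, by 3.1 kcal/mol. For the second solvent, going from the gas phase to a conductor-like polarizable continuum model of acetonitrile at B3LYP-D3(BJ)/def2-SVP, in electronic energy, raises the barrier, counted from the separated molecules, by 2.9 kcal/mol, and going from the gas phase to the SMD (solvation model based on density) continuum model of acetonitrile at B3LYP-D3(BJ)/def2-SVP, in electronic energy, raises the barrier, counted from the separated molecules, by 4.0 kcal/mol.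

The step shows a reaction energy of -29.8 kcal/mol in electronic energy between the minima at the two ends of the path at ωB97M-V/def2-TZVP//B3LYP-D3(BJ)/def2-SVP in the gas phase. It also shows a reaction energy of -16.1 kcal/mol in electronic energy between the minima at the two ends of the path at B3LYP-D3(BJ)/def2-SVP in the gas phase.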